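`C=[C:5](/[N:1]=[CH:3]\C)[O:6]C`

The two reactants differ in one group only: C3 bears a hydrogen in `C=[C:5](/[N:1]=[CH:3]\C)[O:6]C` and a hydroxy group in `C=[C:5](/[N:1]=[C:3](\C)O)[O:6]C`. Everything else, the methyl group on C3, the methoxy oxygen O6 on C5 and the terminal methylene group on C5, is common to both. The varied group sits directly on a reacting atom. In the labelled reaction of the hydrogen member, `C=[C:5](/[N:1]=[CH:3]\C)[O:6]C>>C=[C:5]=[N:1][CH:3](C)[O:6]C`, the methoxy group changes its place of attachment: C3-O6 forms, C5-O6 breaks, and the four atoms N1, C3, O6 and C5 make up the ring of the transition state. In the product, `C=[C:5]=[N:1][CH:3](C)[O:6]C` or `C=[C:5]=[N:1][C:3](C)(O)[O:6]C`, C3 is a saturated carbon carrying O6.

Three questions are open. What does a second oxygen on C3 do to the height of the barrier? What charge sits on C3 and on O6 at the saddle point of each member? How evenly do the four bonds change in each?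

On conventions, energies are given in electronic energy at B3LYP-D3/TZVP in the gas phase, unless something else is named, and a barrier is counted from the reactant as the data set optimised it on its own. The energies are the RGD1 data set's own, at B3LYP-D3/TZVP; the set assigned each saddle point to its reaction with a trained classifier and reports no path followed from any of them at a DFT level; bond orders and charges are ours, at B3LYP-D3(BJ)/def2-SVP on the data set's geometries.

The barrier comes up for inspection at once, and the calculation gives a plain result: the barrier in electronic energy at B3LYP-D3/TZVP in the gas phase (above the reactant as the data set optimised it on its own) of the hydroxy member and that of the hydrogen member lie 0.0 kcal/mol apart, which counts as about the same.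

The two saddle points are then set side by side; for this, bond orders are Wiberg bond orders in the IAO basis and charges are IAO charges, at B3LYP-D3(BJ)/def2-SVP on the data set's geometries. The hydroxy group stands on C3, the carbon end of the new bond C3-O6. For that atom the calculation finds that the charge on C3 at the transition state of the hydrogen member, 0.24 e, is more negative than that at the transition state of the hydroxy member, 0.51 e. The other end of this bond is O6, which is also the oxygen end of C5-O6, the bond that breaks. Here the calculation finds that the charge on O6 at the transition state of the hydrogen member, -0.30 e, is more positive than that at the transition state of the hydroxy member, -0.36 e. As to the remaining atom of the breaking bond and the shares of change reached, the two members are about the same in the mean share of their change in bond order that the two forming and breaking bonds have made and the charge on C5, all at the transition state. On the position of the saddle point between the two sides, the transition state is central in both members.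

How evenly are the changes spread over the four bonds of the ring? According to the calculation, the synchronicity at the transition state of the hydrogen member, 0.76, is smaller than that at the transition state of the hydroxy member, 0.88.

What remains is the energy of the product side, where C3 carries one oxygen in the hydrogen member and two in the hydroxy member: the calculation finds that the reaction energy in electronic energy at B3LYP-D3/TZVP in the gas phase (between the molecules of the two sides, each as the data set optimised it on its own) for the hydrogen member, 5.6 kcal/mol, is lower than that for the hydroxy member, 9.9 kcal/mol.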